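`[H]/N=[C:4](/N)[N@@H+:3](CC)[O-:7]`

Which bonds change in this step, and what does its barrier come to? The bond C4-O7 has to be made and the bond N3-C4 has to be broken in `[H]/N=[C:4](/N)[N@@H+:3](CC)[O-:7]>>[H]/N=[C:4](/N)[O:7][NH:3]CC`. In this step, as in every member of its class, a carbon-oxygen bond forms and a carbon-nitrogen bond breaks; the members are steps that start from one molecule, all from a public data set and recomputed here. Membership goes by the changing bonds and by which of them share an atom, not by what else the molecule bears; the largest member has 10 non-hydrogen atoms.

The reactant is one neutral molecule with two formal charges on adjacent atoms: N3 carries the positive charge and O7 the negative one. N3 has four different neighbours, namely C4, O7, one hydrogen and an ethyl group, and it is drawn with a defined configuration. O7 has N3 as its one neighbour. C4 is a carbon with three nitrogens around it: N3 by a single bond, an amino nitrogen by a single bond, and an imine nitrogen carrying one hydrogen by a double bond. C4 and O7 stand one atom apart, with N3 between them. In the product, C4-O7 is the new bond: C4 bears O7 where N3 stood, O7 is bonded to two atoms, C4 and N3, N3 has three neighbours, and neither N3 nor O7 bears a formal charge.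

Counted from the minimum at the reactant end of the path: electronic energies, gas phase, geometries from B3LYP-D3(BJ)/def2-SVP throughout. Between B3LYP/def2-SVP and B3LYP-D3(BJ)/def2-SVP this step's barrier moves by +1.5 kcal/mol: from 25.8 kcal/mol to 27.3 kcal/mol. For that change the class's median is +0.8 kcal/mol over 145 steps computed alike; eight of ten lie between +0.2 kcal/mol and +1.2 kcal/mol; this step lies over the upper end of that span. What to allow for on a next step of this class computed alike: 0.6 kcal/mol around the barrier at B3LYP/def2-SVP with the class's median added, as in eight of ten or more of these steps. With nothing added this step's barriers at B3LYP/def2-SVP and at B3LYP-D3(BJ)/def2-SVP lie 1.5 kcal/mol apart; with the median added the sum reads 26.6 kcal/mol and misses by 0.7 kcal/mol: outside the allowance. This step is itself among the 145 steps counted.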